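`C[c:2]1o[c:6](C)[cH:5][cH:3]1.C/[N:8]=[CH:1]/C1CC1`

Methyl groups sit on C2 and C6, the two ring carbons that flank the oxygen of the five-membered ring, while C3 and C5 each carry a hydrogen. In the partner, C1 bears a cyclopropyl group and a hydrogen, and N8 bears a methyl group. The step as drawn is `C[c:2]1o[c:6](C)[cH:5][cH:3]1.C/[N:8]=[CH:1]/C1CC1>>C[C@@:2]12O[C@@:6](C)([CH:5]=[CH:3]1)[N:8](C)[C@H:1]2C1CC1`. As drawn, from left to right, this step is a hetero-Diels-Alder reaction of a diene with a heterodienophile. The new bonds are C2-C1 and C6-N8. C1-N8 drops to a single bond, C2-C3 and C5-C6 drop to single bonds, and C3-C5 rises to a double bond. The transition state in the calculation is endo, and its reacting atoms form a ring of six atoms.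

The forecaster reasoned that the imine was a weak acceptor with no activating group. It reasoned that the cyclopropyl group on C1 would make the partner even less electrophilic. It thought the methyl groups on C2 and C6 would add only slightly to the donor character of the ring. The ring was expected to pay a penalty for giving up its aromatic character, and that penalty was expected to weigh on the barrier. For the overall step, the forecaster expected the two new single bonds to release energy. It judged the new carbon-nitrogen bond to be weaker than a carbon-carbon bond. The lost aromatic character and the oxygen-bridged bicycle should take back much of the gain.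

Throughout, unless something else is named, barriers are counted from the separated molecules and given in electronic energy, in the gas phase, at ωB97M-V/def2-TZVP//B3LYP-D3(BJ)/def2-SVP. The climb to the saddle point comes to a 31.8 kcal/mol barrier at ωB97M-V/def2-TZVP//B3LYP-D3(BJ)/def2-SVP in the gas phase, in electronic energy, above the separated molecules. The blind forecast of 30.0 kcal/mol for the barrier in electronic energy above the separated molecules at ωB97M-V/def2-TZVP//B3LYP-D3(BJ)/def2-SVP in the gas phase turned out 1.8 kcal/mol too low, which counts as a hit.

Zero-point energy is the vibrational energy that a molecule keeps even at absolute zero. With zero-point energy included, the same saddle point stands at a 33.2 kcal/mol barrier at ωB97M-V/def2-TZVP//B3LYP-D3(BJ)/def2-SVP in the gas phase, in electronic energy with zero-point energy, above the separated molecules. Enthalpy comes next, with a 32.3 kcal/mol barrier at ωB97M-V/def2-TZVP//B3LYP-D3(BJ)/def2-SVP in the gas phase, in enthalpy, above the separated molecules. In free energy the step faces a 46.9 kcal/mol barrier at ωB97M-V/def2-TZVP//B3LYP-D3(BJ)/def2-SVP in the gas phase, in free energy (harmonic, 1 atm), above the separated molecules. The treatment of the low modes after Grimme gives a 47.3 kcal/mol barrier at ωB97M-V/def2-TZVP//B3LYP-D3(BJ)/def2-SVP in the gas phase, in free energy (low modes after Grimme, 1 atm), above the separated molecules. A change of standard state leaves a 45.0 kcal/mol barrier at ωB97M-V/def2-TZVP//B3LYP-D3(BJ)/def2-SVP in the gas phase, in free energy (harmonic, 1 M), above the separated molecules. With the low modes after Grimme at that same standard state, the step faces a 45.4 kcal/mol barrier at ωB97M-V/def2-TZVP//B3LYP-D3(BJ)/def2-SVP in the gas phase, in free energy (low modes after Grimme, 1 M), above the separated molecules.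

The count can also start elsewhere. The two partners form a complex at the reactant end of the path. Counted from it, the calculation has a 37.4 kcal/mol barrier at ωB97M-V/def2-TZVP//B3LYP-D3(BJ)/def2-SVP in the gas phase, in electronic energy, above the complex of the two partners. In free energy, that zero carries a 40.6 kcal/mol barrier at ωB97M-V/def2-TZVP//B3LYP-D3(BJ)/def2-SVP in the gas phase, in free energy (low modes after Grimme, 1 M), above the complex of the two partners.

The step leads to the bridged product. The step shows a reaction energy of -2.4 kcal/mol at ωB97M-V/def2-TZVP//B3LYP-D3(BJ)/def2-SVP in the gas phase, in electronic energy, between the separate, relaxed molecules of the two sides. The blind forecast of -8.0 kcal/mol for the reaction energy in electronic energy between the separate, relaxed molecules of the two sides at ωB97M-V/def2-TZVP//B3LYP-D3(BJ)/def2-SVP in the gas phase turned out 5.6 kcal/mol too low. The path has a reaction energy of 3.2 kcal/mol at ωB97M-V/def2-TZVP//B3LYP-D3(BJ)/def2-SVP in the gas phase, in electronic energy, between the minima at the two ends of the path. Its ends also show a reaction energy of 10.7 kcal/mol at B3LYP-D3(BJ)/def2-SVP in the gas phase, in electronic energy, between the minima at the two ends of the path.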